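`CO[C:8](=[CH2:3])[N-:9][N+:7]#[C:1]C1CCC1`

At the reactant end of the path stands an open chain of five atoms, C3, C8, N9, N7 and C1, in that order, drawn as `[CH2:3]=[C:8]([N-:9][N+:7]#[C:1]C1CCC1)OC`. C3 is a methylene end, joined by a double bond to C8. C8 also carries a methoxy group and a single bond to N9. N9 bears the formal negative charge and N7 the formal positive charge, with a single bond between them. N7 is joined to C1 by a triple bond, and C1 carries the cyclobutyl group. The two ends of the chain are C3 and C1. The reaction as drawn, with its labels, is `CO[C:8](=[CH2:3])[N-:9][N+:7]#[C:1]C1CCC1>>CO[C:8]1=[N:9][N:7]=[C:1](C2CCC2)[CH2:3]1`. As drawn, from left to right, this step is a 1,5-electrocyclisation of an N-vinyl nitrile imine.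

The product, `CO[C:8]1=[N:9][N:7]=[C:1](C2CCC2)[CH2:3]1`, holds a ring of five atoms, two of them nitrogen, and the cyclobutyl group is a substituent outside this ring. It bears no formal charges. C1-C3 forms, and this new bond closes the ring. In the same step N9-C8 rises to a double bond, C8-C3 drops to a single bond, and C1-N7 drops to a double bond. The methoxy group stays on C8, and C3 keeps its two hydrogens.

The bond to follow along the path is C1-C3, by its length and its bond order. The bond orders are of Wiberg's kind, in the IAO basis. Unless something else is named, an energy here is an electronic energy at B3LYP-D3(BJ)/def2-SVP in the gas phase and a barrier is counted from the minimum at the reactant end of the path. The path has a single stage. How far apart are C1 and C3 near the start of the stretch in which the bonds change? Once 1% of the stretch of the path in which the bonds change lies behind, the electronic energy at B3LYP-D3(BJ)/def2-SVP in the gas phase has come to 10.5 kcal/mol above the minimum at the reactant end of the path; C1-C3 measures 2.75 Å (bond order 0.12).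

Where does the transition state lie? The transition state comes at 27% of the stretch of the path in which the bonds change.

How high does it stand? The calculation finds a barrier of 13.6 kcal/mol in electronic energy above the minimum at the reactant end of the path at B3LYP-D3(BJ)/def2-SVP in the gas phase. Beside it stands a barrier of 11.6 kcal/mol in electronic energy above the minimum at the reactant end of the path at ωB97M-V/def2-TZVP//B3LYP-D3(BJ)/def2-SVP in the gas phase.

Is this transition state early or late? Early or late is judged here by the bond order: the forming bond has come 24% of its way at the transition state (early under 40%, late over 60%), which makes it early; the place on the way, in per cent of the stretch, is a second measure.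

At which place on the stretch is C1-C3 half changed? C1-C3 is half changed at 48% of the stretch of the path in which the bonds change.

What do C1 and C3 show further along the path? Once 76% of the stretch of the path in which the bonds change lies behind, the electronic energy at B3LYP-D3(BJ)/def2-SVP in the gas phase has come to 8.7 kcal/mol below the minimum at the reactant end of the path; C1-C3 measures 1.93 Å (bond order 0.82). The point at 76% of that stretch is not the path's end: its energy stands 36.0 kcal/mol above the minimum at the product end of the path. The calculation gives a -44.7 kcal/mol reaction energy in electronic energy between the minima at the two ends of the path at B3LYP-D3(BJ)/def2-SVP in the gas phase. B3LYP-D3(BJ)/def2-SVP puts this step's reaction energy too high: on the same geometries ωB97M-V/def2-TZVP gives -55.1 kcal/mol.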